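`C[O:7][C@@:5]1(C[N+](=O)[O-])[N:9]=[N:1]1`

Start with C5, the ring carbon that carries every substituent of this molecule. As drawn, it holds a methoxy group through O7 and a nitromethyl arm, which is a methylene carbon joined to a nitro group. Its remaining two bonds go to N9 and N1, and it has no hydrogen. The reaction as drawn is `C[O:7][C@@:5]1(C[N+](=O)[O-])[N:9]=[N:1]1>>C[O:7][C:5]C[N+](=O)[O-].[N:9]#[N:1]`. As drawn, from left to right, this step is a loss of dinitrogen from a diazirine to a carbene.

The reactant has one ring of three atoms: one carbon and two nitrogens. The nitrogens are joined to each other by a double bond. N9 and N1 carry no substituent at all, so each is bonded to C5 and to its ring partner and to nothing else. C5 has four neighbours, and the drawing gives it a stereo mark, but N9 and N1 differ only in their labels, so it has no real handedness. The nitro group stands outside the ring, one carbon away from C5, with a formal plus charge on its nitrogen and a formal minus charge on one of its oxygens. The molecule as a whole is neutral.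

Two bonds break in this step, C5-N9 and C5-N1, and these are the two links that tie the nitrogens to the carbon skeleton. No bond forms to a new partner. The connection between N9 and N1 is drawn double on the left and triple on the right, so the two nitrogens depart as a separate molecule of dinitrogen. One molecule goes in and two come out. In the organic product the ring is gone, and C5 bears two bonds, one to O7 and one to the methylene carbon.

Counted from the reactant at its lowest located minimum; in this class one molecule passes through the saddle point; all at B3LYP-D3(BJ)/def2-SVP, geometries and harmonic frequencies too, as an ideal gas at 298.15 K and 1 atm. The Gibbs free energy of activation is the electronic barrier plus the changes in zero-point energy and thermal enthalpy, plus the entropy term, which is minus the temperature times the change in entropy. The barrier goes from 26.1 kcal/mol in electronic energy to 24.6 kcal/mol in free energy: by -1.5 kcal/mol. Four in five of 53 counted reactions of the class show a correction from -2.8 kcal/mol to -1.3 kcal/mol, median -2.1 kcal/mol; here it lies inside that range. For a further reaction of the class: its electronic barrier less 2.1 kcal/mol, margin 0.8 kcal/mol: enough in at least four of five counted reactions. What the median correction gives here, 24.0 kcal/mol, misses the computed 24.6 kcal/mol by 0.6 kcal/mol: inside the margin.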